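`C[C:8]#[N+:6][N-:9]/[CH:4]=[N:3]/c1ccc([N+](=O)[O-])cc1`

How close must C8 come to N3 to bring this open chain to the crest of its ring closure, and what does that crest cost?

The step as drawn is `C[C:8]#[N+:6][N-:9]/[CH:4]=[N:3]/c1ccc([N+](=O)[O-])cc1>>C[c:8]1[n:6][n:9][cH:4][n:3]1-c1ccc([N+](=O)[O-])cc1`.

The step drawn here, read from left to right, is a ring closure of an N-imidoyl nitrile imine to a 4H-1,2,4-triazole.

For the quantities used below, by bond order is meant the Wiberg bond order in the IAO basis, by charge the IAO charge, at B3LYP-D3(BJ)/def2-SVP.

Take the left-hand structure atom by atom. C8 carries a methyl group and is triply bonded to N6, which bears a positive formal charge. N6 is joined to N9, which bears a negative formal charge. N9 is singly bonded to C4, and C4 is doubly bonded to N3, which carries the nitrophenyl group. The right-hand molecule holds a five-membered triazole ring. Its ring atoms are C8, N6, N9, C4 and N3.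

What has to change? One new bond has to form, C8-N3, and no bond is drawn as breaking. In the drawing, N9-C4 rises to a double bond, C4-N3 drops to a single bond, and C8-N6 goes from triple to double.

Three things need checking at the saddle point: the distance across the closing ring, the progress of the new bond, and the state of the neighbouring bonds. The optimised structure has C8-N3 at 2.43 Å at the transition state, and the ring closes with C8-N3 at 1.39 Å at the product end of the path. How much bond exists at that distance? The saddle point shows a bond order of 0.19 for C8-N3 at the transition state. C8-N3 has covered 12% of the way to its product bond order. And the three neighbouring bonds? Here the calculation has a bond order of 1.30 for N9-C4, a bond order of 2.30 for C8-N6 and a bond order of 1.59 for C4-N3. The transition state is early.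

Has charge shifted on the two atoms of the new bond? C8 carries 0.12 e on C8 at the reactant end of the path and 0.19 e on C8 at the transition state. N3 carries -0.36 e on N3 at the reactant end of the path and -0.35 e on N3 at the transition state.

Now the cost, for which a convention is needed: unless something else is named, an energy here is an electronic energy at ωB97M-V/def2-TZVP on geometries from B3LYP-D3(BJ)/def2-SVP in the gas phase, and a barrier is counted from the minimum at the reactant end of the path. How high is the crest, and does the figure depend on the method? Keeping the structures of the saddle point and of the minima on both sides as B3LYP-D3(BJ)/def2-SVP gave them, the barrier in electronic energy above the minimum at the reactant end of the path in the gas phase is 6.7 kcal/mol at B3LYP-D3(BJ)/def2-SVP, 7.0 kcal/mol at B3LYP/6-31G(d), 7.7 kcal/mol at M06-2X/def2-TZVP, 6.7 kcal/mol at ωB97X-D/def2-SVP and 5.3 kcal/mol at ωB97M-V/def2-TZVP. Does a surrounding continuum alter the picture? Going from the gas phase to the SMD (solvation model based on density) continuum model of acetonitrile at B3LYP-D3(BJ)/def2-SVP, in electronic energy, moves the barrier, counted from the minimum at the reactant end of the path, by 0.8 kcal/mol, which counts as about the same.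

Where does the step end? The finished ring stands at a reaction energy in electronic energy between the minima at the two ends of the path at ωB97M-V/def2-TZVP//B3LYP-D3(BJ)/def2-SVP in the gas phase that comes to -52.7 kcal/mol.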